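`[BH3-:5][NH3+:8].C/[CH:9]=[N:7]/c1ccc(OC(F)(F)F)cc1`

A methyl group and one hydrogen sit on the carbon C9 of the imine's double bond, an aryl ring sits on its nitrogen N7, and three hydrogens each sit on the boron B5 and the nitrogen N8 of the other molecule: `[BH3-:5][NH3+:8].C/[CH:9]=[N:7]/c1ccc(OC(F)(F)F)cc1>>[BH2:5][NH2:8].C[CH2:9][NH:7]c1ccc(OC(F)(F)F)cc1`.

The step drawn here, read from left to right, is a transfer of two hydrogens from an amine borane to an imine.

The aryl ring on N7 is a six-membered carbon ring, and the ring carbon opposite the one bonded to N7 bears a trifluoromethoxy group through its oxygen. In `[BH3-:5][NH3+:8]` as drawn, B5 bears a formal negative charge and N8 a formal positive charge; in the product `[BH2:5][NH2:8]` both charges are gone, and each of the two atoms carries two hydrogens. H5 passes from B5 to C9: B5-H5 breaks and H5-C9 forms. H8 passes from N8 to N7: H8-N8 breaks and H8-N7 forms. C9-N7 drops to a single bond. In the product `C[CH2:9][NH:7]c1ccc(OC(F)(F)F)cc1`, C9 and its methyl group make up an ethyl group on N7, and N7 bears the former H8 beside the aryl ring.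

The geometries are those optimised in the gas phase, and a solvent model enters by single-point energies on them; barriers are told in electronic energy, at B3LYP-D3(BJ)/def2-SVP; every barrier is taken from the separated molecules. In the gas phase this step's barrier is 2.4 kcal/mol; in a conductor-like polarizable continuum model of acetonitrile it is 12.0 kcal/mol: a change of +9.6 kcal/mol. Among the steps counted for the class, 117 in all, a median shift of +9.4 kcal/mol is found, and a span of +6.9 kcal/mol to +11.1 kcal/mol for eight of ten; this step, itself counted, lies within that span. Where a further step of this class comes in, the class's rule gives that step's barrier in the conductor-like model of acetonitrile as the one in the gas phase plus 9.4 kcal/mol, plus or minus 2.5 kcal/mol, the farthest that the span runs from its median; the margin is as wide as the shift scatters in the class and says nothing of a model's accuracy. This step's barrier by the rule is 2.4 kcal/mol plus 9.4 kcal/mol, which is 11.8 kcal/mol, beside 12.0 kcal/mol computed in the conductor-like model of acetonitrile, and that leaves 0.2 kcal/mol, inside the margin; without the 9.4 kcal/mol of the rule the gap is 9.6 kcal/mol. On the same geometries the more reliable ωB97M-V/def2-TZVP gives this step a gas-phase barrier of 9.7 kcal/mol.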